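Which bonds change in the step `C[Se@:8](=[O:4])[CH:2]1CCC(C(F)(F)F)(C(F)(F)F)C[CH2:1]1>>C[Se:8][OH:4].FC(F)(F)C1(C(F)(F)F)CC[CH:2]=[CH:1]C1`, what stands at its reacting atoms, and what barrier does the calculation give for it? H1-O4 has to form, and H1-C1 and C2-Se8 have to break. As drawn, from left to right, this step is a selenoxide syn elimination. The reactant is one molecule with a saturated ring of six carbon atoms. C2 is a ring carbon bearing one hydrogen and the selenium atom Se8. C1, its ring neighbour, is a methylene carbon, and H1 is one of its two hydrogens. Se8 bears a methyl group outside the ring and the oxygen atom O4, drawn with a double bond, and the drawing fixes the configuration at selenium. The reacting atoms make one connected chain as drawn: H1 on C1, C1 on C2, C2 on Se8, Se8 on O4. The ring carbon opposite C2 carries two trifluoromethyl groups. One methylene group separates it from C1, and two methylene groups separate it from C2 on the other side of the ring. Se8-O4 drops to a single bond, C1-C2 rises to a double bond, and the ring, now a cyclohexene, has one hydrogen on each of C1 and C2. The selenium product is a separate small molecule in which Se8 bears the methyl group and a hydroxy group made of O4 and the former H1. The geometries come from B3LYP-D3(BJ)/def2-SVP; the barriers, electronic energies in the gas phase, count from the reactant at its lowest located minimum. This step's barrier reads 25.4 kcal/mol at M06-2X/def2-TZVP and 26.1 kcal/mol at ωB97M-V/def2-TZVP, a move by +0.7 kcal/mol. Computed alike, 151 steps of its class show a median move of +0.7 kcal/mol; the middle eight tenths reach from +0.4 kcal/mol to +1.1 kcal/mol: this step lies inside that span. On a next step computed alike the M06-2X/def2-TZVP barrier and the class's median together estimate the barrier that ωB97M-V/def2-TZVP would give, allowance 0.4 kcal/mol: it held in eight of ten or more of these steps. By themselves this step's two barriers differ by 0.7 kcal/mol; counting the median in, the sum is 26.1 kcal/mol, the distance 0.0 kcal/mol: within the allowance. This step is one of the 151 steps counted.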